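`C=C=[C:5](C)/[C:2](=[CH:6]\O)[NH2:9]`

C5-C6 to make and C2-C5 to break: you can read both off `C=C=[C:5](C)/[C:2](=[CH:6]\O)[NH2:9]>>C=C=[C:5](C)[CH:6](O)[C-:2]=[NH2+:9]`. The bonds that change in this step: a carbon-carbon bond forms, a carbon-carbon bond breaks, a carbon-nitrogen single bond becomes a double bond and a carbon-carbon double bond becomes a single bond; the members of its class, steps that start from one molecule, drawn from a public data set and recomputed here, share this pattern. For the class it counts which bonds change and which of them share an atom, nothing else in the molecule; no member has more than 10 non-hydrogen atoms.

What are you looking at on the left? One open-chain molecule with an allene at one end: a methylene carbon, a central carbon, and C5, which carries a methyl group and is bonded to C2. C2 carries the amino group through N9 and is double-bonded to C6, and C6 carries a hydroxyl group and one hydrogen. Which atom changes its partner? C5 does: C2-C5 breaks and C5-C6 forms, and C5 is bonded to C6 on the right. C2-C6 drops to a single bond, and C2-N9 rises to a double bond. What do the reacting atoms bear in the product? C6 now holds C5, C2, the hydroxyl group and its hydrogen. C2 has two neighbours, C6 and N9, and is drawn with a formal negative charge. N9, with its two hydrogens, is drawn with a formal positive charge. And at the saddle point between the two structures? There, three of the four labelled atoms form a ring, and the other labelled atom lies outside it.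

In this class one molecule passes through the saddle point; level, geometries and harmonic frequencies: B3LYP-D3(BJ)/def2-SVP; an ideal gas, 298.15 K, 1 atm; barriers count from the minimum at the reactant end of the path. From electronic to Gibbs free energy a barrier adds three changes: zero-point energy, thermal enthalpy, and entropy times minus the temperature. This step's barrier is 62.0 kcal/mol in electronic energy and 60.6 kcal/mol in free energy: a correction of -1.4 kcal/mol. Four in five of 110 counted steps of the class show a correction from -2.5 kcal/mol to -0.8 kcal/mol, median -1.6 kcal/mol; this step's correction lies inside that range. For a further step of the class: its electronic barrier less 1.6 kcal/mol, margin 0.9 kcal/mol: enough in at least four of five counted steps. Tried on this step: 62.0 kcal/mol with 1.6 kcal/mol taken off comes to 60.4 kcal/mol; the calculation gives 60.6 kcal/mol: 0.2 kcal/mol off, inside the margin.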